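`Br[c:4]1o[cH:3][cH:8][cH:5]1.C[N:1]=[O:6]`

Bonds to make: C3-N1 and C4-O6, the two new bonds of this step. Nothing on the list of changes breaks outright; four bonds change order. C8-C5 rises to a double bond. C3-C8 drops to a single bond. C5-C4 drops to a single bond. N1-O6 drops to a single bond.

Now the molecules. One partner is a brominated furan, `Br[c:4]1o[cH:3][cH:8][cH:5]1`. Its five-membered ring is made of C3, C8, C5, C4 and the furan oxygen, and that oxygen is bonded to both C3 and C4. The bromine is on C4, a reacting atom. C3, the other reacting carbon next to the furan oxygen, carries a hydrogen. C8 and C5 each carry a hydrogen too.

The other partner is nitrosomethane, `C[N:1]=[O:6]`. A methyl group is on N1, a reacting atom, and O6 is its terminal oxygen, bonded to N1 alone.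

The whole reaction as drawn: `Br[c:4]1o[cH:3][cH:8][cH:5]1.C[N:1]=[O:6]>>C[N:1]1[C@H:3]2O[C@:4](Br)([CH:5]=[CH:8]2)[O:6]1`. The pairing is worth noting for later: the hydrogen-bearing C3 bonds to N1, and the bromine-bearing C4 bonds to O6. At the transition state the reacting atoms C3, C8, C5, C4, O6 and N1 form a ring of six atoms, and the approach is exo.

The product is `C[N:1]1[O:6][C@@:4]2(Br)[CH:5]=[CH:8][C@@H:3]1O2`, a bridged bicycle. C3 and C4 are its bridgeheads, and three bridges link them: the furan oxygen on its own, the two carbons C5 and C8 with the double bond between them, and the pair N1 and O6.

Where the groups end up: the methyl group is still on N1, which is now bonded to C3 and O6. The bromine is still on C4, which also holds the furan oxygen, O6 and C5. The hydrogen on C3 is now at a bridgehead, and C3 also holds N1, C8 and the furan oxygen.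

This reaction's class has a card, which rests on 54 reactions of our own computing; each is, as drawn, a hetero-Diels-Alder reaction of a diene with a heterodienophile, and has a path that joins its two ends; all of them are computed here along the path that takes the exo approach, form pairings other than those of a cyclopentadiene, a furan, butadiene or a 1-substituted open-chain diene with an aliphatic aldehyde, and have 7 to 10 non-hydrogen atoms in all. Energies are electronic energies at ωB97M-V/def2-TZVP//B3LYP-D3(BJ)/def2-SVP in the gas phase; a barrier counts from the separated molecules. Eight of ten barriers of the card lie between 19.9 kcal/mol and 29.4 kcal/mol; the median is 22.3 kcal/mol. How far such an estimate carries, the members show: left out in turn and given the median of the others, they are missed by 2.8 kcal/mol on the mean; for 52% of them the estimate lies within two kcal/mol. Made without this reaction, the estimate is 22.3 kcal/mol. Calculated, the barrier is 22.8 kcal/mol. Against the card's middle eight tenths this barrier lies inside the span. The estimate missed by 0.5 kcal/mol, too low; that is smaller than the card's mean error of 2.8 kcal/mol. At the saddle point, for C3-N1 eight of ten of the card's reactions have 1.74 Å to 2.08 Å, the card estimates 1.95 Å, and the calculation gives 1.73 Å; for C4-O6 eight of ten of the card's reactions have 2.00 Å to 2.30 Å, the card estimates 2.19 Å, and the calculation gives 2.21 Å. By how far its bonds have changed, this is a central transition state.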